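What bonds must change in `C[C:4](=[CH2:1])[CH2:2][S@@:7](C)=[N:9]C(=O)C(F)(F)F>>C[C:4]([CH2:1][N:9](C(=O)C(F)(F)F)[S:7]C)=[CH2:2]`, and what margin belongs on a further step of the same class? C1-N9 has to be made and C2-S7 has to be broken. As drawn, from left to right, this step is a [2,3] rearrangement of an allyl sulfilimine to an N-allyl sulfenamide. The reactant, `[CH2:1]=[C:4](C)[CH2:2][S@@:7](C)=[N:9]C(=O)C(F)(F)F`, is a sulfur compound in which S7 carries three groups: a methyl group, the methylene carbon C2, and N9 through a drawn double bond. S7 is drawn as a stereocentre. N9 bears the trifluoroacetyl group and has no other substituent. C2 is joined to C4, which also carries a methyl group and the double bond to the methylene end C1. The product, `[CH2:2]=[C:4](C)[CH2:1][N:9]([S:7]C)C(=O)C(F)(F)F`, is a sulfenamide in which N9 bears three groups: the trifluoroacetyl group, S7 and C1. S7 bears two groups, the methyl group and N9, and the sulfur-nitrogen bond is drawn single; the drawing of the product has no stereocentre. C1-C4 drops to a single bond and C4-C2 rises to a double bond. C2 is the methylene end of the new alkene, with two hydrogens, and C1 is a methylene carbon between C4 and N9. The comparison is of electronic energies in the gas phase; a reaction energy is the difference between the reactant and the product, each at its lowest located minimum; both levels are run on one set of geometries, from B3LYP-D3(BJ)/def2-SVP. At B3LYP-D3(BJ)/def2-SVP this step's reaction energy is -24.1 kcal/mol; at ωB97M-V/def2-TZVP it is -16.5 kcal/mol, a shift of +7.6 kcal/mol. In this class, with 70 steps counted, the shift has a median of +6.8 kcal/mol, eight of ten from +5.8 kcal/mol to +8.2 kcal/mol; this step is among those counted and lies inside that span. For a further step in this class, the estimate of the reaction energy at ωB97M-V/def2-TZVP is the value at B3LYP-D3(BJ)/def2-SVP plus 6.8 kcal/mol, allowing 1.4 kcal/mol, as far as that span reaches from the median; such a margin covers the move from one level to the other and says nothing of the error left at the second. This step by the rule: -24.1 kcal/mol plus 6.8 kcal/mol comes to -17.3 kcal/mol, against -16.5 kcal/mol at ωB97M-V/def2-TZVP; the two values lie 0.8 kcal/mol apart, inside the margin; the rule aside, 7.6 kcal/mol separates the value at B3LYP-D3(BJ)/def2-SVP from the value at ωB97M-V/def2-TZVP.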